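Read as drawn, `Fc1cccc([NH2+:4][BH3-:7])c1.C[C:9](C(F)(F)F)=[O:8]>>Fc1cccc([NH:4][BH2:7])c1.C[C@H:9](C(F)(F)F)[OH:8]` places a meta-fluorophenyl ring on N4, and a methyl group and a trifluoromethyl group on C9. The step drawn here, read from left to right, is a transfer of two hydrogens from an amine borane to a carbonyl group. On the left, `[BH3-:7][NH2+:4]c1cccc(F)c1` is the amine borane: N4 carries a formal positive charge and B7 a formal negative charge, with H4 among the two hydrogens on N4 and H7 among the three on B7. Its partner `C[C:9](=[O:8])C(F)(F)F` is a ketone, in which C9 is the carbonyl carbon, double-bonded to O8. Neither C9 nor O8 carries a hydrogen in this molecule. On the right, `[BH2:7][NH:4]c1cccc(F)c1` carries no formal charge at N4 or at B7, and it has one hydrogen on N4 and two on B7. The other product, `C[C@@H:9]([OH:8])C(F)(F)F`, is a secondary alcohol, with O8 as its hydroxyl oxygen. Two bonds are new on this side: H4-O8 forms at the oxygen, and H7-C9 forms at the carbon that bears the methyl and trifluoromethyl groups. Two bonds are gone: H4-N4 breaks and B7-H7 breaks. C9-O8 drops to a single bond. H4 and H7 stand on adjacent atoms in the amine borane, N4 and B7, and on adjacent atoms in the alcohol, O8 and C9. C9 is a stereocentre in the alcohol, drawn in one configuration.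

The geometries, the harmonic frequencies and the energies all come from one level, B3LYP-D3(BJ)/def2-SVP in the gas phase; throughout this class two molecules become two others; a reaction energy here is the product side's energy less the reactant side's, taken between the separate, relaxed molecules of the two sides; 298.15 K, every species an ideal gas at 1 atm. This step's reaction energy is -32.1 kcal/mol in electronic energy and -28.4 kcal/mol in free energy: a correction of +3.7 kcal/mol. By itself the entropy term is +2.0 kcal/mol: no molecule is gained or lost, so little free motion is traded for vibration or back; beside the entropy term stands +1.7 kcal/mol of zero-point energy and thermal enthalpy. Over 2,071 computed steps of every class in which two molecules become two others (up to 23 non-hydrogen atoms), the median of the corrections is +1.9 kcal/mol and four in five fall between +0.1 kcal/mol and +3.7 kcal/mol; for a similar step of a class not counted here: add 1.9 kcal/mol to its electronic reaction energy; margin 1.8 kcal/mol. A step run backwards has the opposite correction, though, so that estimate holds only for steps like those counted. Narrowed to this class (296 counted steps) the median correction is +2.2 kcal/mol and four in five fall between +1.1 kcal/mol and +2.9 kcal/mol; this step lies over that range. On a further step of the class the estimate of the reaction energy in free energy is its electronic reaction energy plus 2.2 kcal/mol, give or take 1.1 kcal/mol, that range's farthest reach from its median; it is the correction's spread that the margin measures: how accurate the reaction energy is at this level is another matter. For this step the count of molecules alone leads to -30.2 kcal/mol, the calculation to -28.4 kcal/mol: a gap of 1.8 kcal/mol, inside the count's margin of 1.8 kcal/mol. The class's rule, worked likewise: -32.1 kcal/mol plus 2.2 kcal/mol gives -29.9 kcal/mol, 1.5 kcal/mol from the computed -28.4 kcal/mol, outside the class's margin of 1.1 kcal/mol; on this step the class's rule is the closer of the two.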